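Which number do I quote as the barrier of this step, when one saddle point seems to carry several?

Let us begin with the structures and take it slowly. Here is the reaction as drawn: `C=C/[CH:3]=[CH:1]\[CH:4]=[CH:2]/[CH2:6]c1ccc(Br)cc1>>C=C[CH2:3]/[CH:1]=[CH:4]\[CH:2]=[CH:6]\c1ccc(Br)cc1`. On the left, C6 is a methylene carbon: it holds H6 and a second hydrogen, and it carries a phenyl ring with bromine at the para position. C6 is bonded to C2, and the chain runs on through C4 and C1 to C3, which carries a vinyl group. C4 and C2 share a double bond, and so do C3 and C1. Reading across to the right, the former H6 now sits on C3. H6-C6 breaks and H6-C3 forms. C6-C2 and C4-C1 rise to double bonds, and C2-C4 and C1-C3 drop to single bonds. The bromophenyl ring now stands on a double bond, and C3 is the new methylene carbon, still bearing the vinyl group. The step drawn here, read from left to right, is a [1,5]-sigmatropic hydrogen shift.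

Three things are open from here. How high is the saddle point between these two structures? Does that height stay the same number when the kind of energy changes? And where does the step end, measured against its start?

Before any number, we fix what a number refers to: the level is ωB97M-V/def2-TZVP//B3LYP-D3(BJ)/def2-SVP in the gas phase and the energies are given in electronic energy, unless something else is named; a barrier is counted from the reactant at its lowest located minimum. The calculation finds a 39.0 kcal/mol barrier in electronic energy above the reactant at its lowest located minimum at ωB97M-V/def2-TZVP//B3LYP-D3(BJ)/def2-SVP in the gas phase. Every number below belongs to this same saddle point.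

Now we walk through the kinds of energy one at a time. Next comes a 35.6 kcal/mol barrier in electronic energy with zero-point energy above the reactant at its lowest located minimum at ωB97M-V/def2-TZVP//B3LYP-D3(BJ)/def2-SVP in the gas phase. Thermal terms lead on to enthalpy, where the step shows a 35.0 kcal/mol barrier in enthalpy above the reactant at its lowest located minimum at ωB97M-V/def2-TZVP//B3LYP-D3(BJ)/def2-SVP in the gas phase.

The free energy of activation is the difference in Gibbs free energy between the transition state and the reactant, enthalpy and entropy both included. With all modes treated as harmonic, the step has a 37.7 kcal/mol barrier in free energy (harmonic, 1 atm) above the reactant at its lowest located minimum at ωB97M-V/def2-TZVP//B3LYP-D3(BJ)/def2-SVP in the gas phase. The low modes can be handled another way, and that version comes out as a 36.8 kcal/mol barrier in free energy (low modes after Grimme, 1 atm) above the reactant at its lowest located minimum at ωB97M-V/def2-TZVP//B3LYP-D3(BJ)/def2-SVP in the gas phase.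

The standard state is the last thing to vary. The harmonic treatment then appears as a 37.7 kcal/mol barrier in free energy (harmonic, 1 M) above the reactant at its lowest located minimum at ωB97M-V/def2-TZVP//B3LYP-D3(BJ)/def2-SVP in the gas phase. The treatment after Grimme appears as a 36.8 kcal/mol barrier in free energy (low modes after Grimme, 1 M) above the reactant at its lowest located minimum at ωB97M-V/def2-TZVP//B3LYP-D3(BJ)/def2-SVP in the gas phase.

Each of these is a correct barrier of this one saddle point, as long as its kind of energy is named with it.

Where does the step lead? The step has a -3.3 kcal/mol reaction energy in electronic energy between the minima at the two ends of the path at ωB97M-V/def2-TZVP//B3LYP-D3(BJ)/def2-SVP in the gas phase. The path shows a -3.7 kcal/mol reaction energy in electronic energy between the minima at the two ends of the path at B3LYP-D3(BJ)/def2-SVP in the gas phase.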